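`C[C:1](C)(/[CH:2]=[CH:9]/c1ccncc1)[S:4][C:6]#[N:3]`

Study notes, one step, read from the drawing. C1 carries two methyl groups and S4. C2 is its neighbour and bears one hydrogen. C9 carries a pyridine ring and is double-bonded to C2. S4 is bonded to C6, and C6 is triply bonded to N3.

The step as drawn: `C[C:1](C)(/[CH:2]=[CH:9]/c1ccncc1)[S:4][C:6]#[N:3]>>C[C:1](C)=[CH:2][C@@H:9](c1ccncc1)[N:3]=[C:6]=[S:4]`.

As drawn, from left to right, this step is a [3,3]-sigmatropic rearrangement of an allylic cyanate or thiocyanate to an isocyanate or isothiocyanate.

Reading the two sides against each other, N3-C9 forms and S4-C1 breaks. C1-C2 rises to a double bond, C2-C9 drops to a single bond, C6-N3 drops from a triple to a double bond, and C6-S4 rises to a double bond. At the transition state the reacting atoms form a ring of six atoms.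

From the structures one would expect S4-C1 to be the weakest kind of sulfur-carbon bond, given the tertiary C1. The forecaster reasoned that the alkene left behind should be well stabilized by its substituents. It expected the pyridine ring on C9 to keep part of its conjugation at the transition state and to help spread the developing charge separation. Those features should put the barrier under that of a simple unsubstituted allylic thiocyanate. For the other end of the path the forecaster argued that the new bond to nitrogen should be considerably stronger than the old bond to sulfur. It reasoned that the lost conjugation between alkene and ring should be weighed against the more substituted alkene. The forecaster concluded that the step should run downhill.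

Now the climb itself. Here the level is ωB97M-V/def2-TZVP//B3LYP-D3(BJ)/def2-SVP in the gas phase, energies are told in electronic energy and a barrier is measured from the reactant at its lowest located minimum, save where something else is named. The bare number is a 24.0 kcal/mol barrier at ωB97M-V/def2-TZVP//B3LYP-D3(BJ)/def2-SVP in the gas phase, in electronic energy, above the reactant at its lowest located minimum.

The blind forecast of 24.0 kcal/mol for the barrier in electronic energy above the reactant at its lowest located minimum at ωB97M-V/def2-TZVP//B3LYP-D3(BJ)/def2-SVP in the gas phase is exactly the calculated value and counts as a hit.

Next along the ladder of energies stands a 23.3 kcal/mol barrier at ωB97M-V/def2-TZVP//B3LYP-D3(BJ)/def2-SVP in the gas phase, in electronic energy with zero-point energy, above the reactant at its lowest located minimum. The step up to free energy brings a 23.6 kcal/mol barrier at ωB97M-V/def2-TZVP//B3LYP-D3(BJ)/def2-SVP in the gas phase, in free energy (harmonic, 1 atm), above the reactant at its lowest located minimum.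

A standard state is the reference concentration of a dissolved species, the one at which its free energy is quoted. Changing it and the treatment of the low modes gives a 23.3 kcal/mol barrier at ωB97M-V/def2-TZVP//B3LYP-D3(BJ)/def2-SVP in the gas phase, in free energy (low modes after Grimme, 1 M), above the reactant at its lowest located minimum.

Now the other levels, on unchanged geometries. Level after level on the same structures (the saddle point and the minima on both sides, from B3LYP-D3(BJ)/def2-SVP), the barrier in electronic energy above the reactant at its lowest located minimum in the gas phase reads 14.9 kcal/mol at B3LYP-D3(BJ)/def2-SVP, 15.4 kcal/mol at B3LYP/6-31G(d), 23.5 kcal/mol at M06-2X/def2-TZVP, 21.8 kcal/mol at ωB97X-D/6-311+G(d,p) and 24.0 kcal/mol at ωB97M-V/def2-TZVP.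

Two solvents come last. Going from the gas phase to the SMD (solvation model based on density) continuum model of acetonitrile at B3LYP-D3(BJ)/def2-SVP, in electronic energy, lowers the barrier, counted from the reactant at its lowest located minimum, by 1.9 kcal/mol. Going from the gas phase to the SMD (solvation model based on density) continuum model of toluene at B3LYP-D3(BJ)/def2-SVP, in electronic energy, lowers the barrier, counted from the reactant at its lowest located minimum, by 1.2 kcal/mol.

Last question: where the step leads. The path has a -1.9 kcal/mol reaction energy at ωB97M-V/def2-TZVP//B3LYP-D3(BJ)/def2-SVP in the gas phase, in electronic energy, between the minima at the two ends of the path.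

The blind forecast of -13.0 kcal/mol for the reaction energy in electronic energy between the reactant and the product, each at its lowest located minimum at ωB97M-V/def2-TZVP//B3LYP-D3(BJ)/def2-SVP in the gas phase lies 11.0 kcal/mol under the calculated value.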